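The bonds to be made and broken stand in the reaction `C[S:6]C.Clc1ccc([C:4](=[O:3])[O:1][OH:9])cc1>>C[S:6](C)=[O:9].Clc1ccc([C:4]([OH:3])=[O:1])cc1`: S6-O9 and H9-O3 form, while O9-H9 and O9-O1 break. As drawn, from left to right, this step is an oxidation of a sulfide or thiophene at sulfur by a peracid. In `C[S:6]C`, S6 carries two methyl groups. In `[O:3]=[C:4]([O:1][OH:9])c1ccc(Cl)cc1`, a chain runs from C4 through O1 to O9, and O9 carries H9; C4 also bears O3 and a ring with chlorine in the para position. O9 ends up on S6, which gives `C[S:6](C)=[O:9]`. H9 ends up on O3. C4-O3 drops to a single bond and O1-C4 rises to a double bond, which gives `O=C(O)c1ccc(Cl)cc1`.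

The saddle point and the minima on both sides were optimised at B3LYP-D3(BJ)/def2-SVP; every other level named here is a single point on those structures. How high is the saddle point, and how much does that height differ from one level to the next? For all that comes now, the level is B3LYP-D3(BJ)/def2-SVP in the gas phase and the energies are given in electronic energy, unless something else is named; a barrier is counted from the separated molecules. The optimised saddle point carries a 3.2 kcal/mol barrier in electronic energy above the separated molecules at B3LYP-D3(BJ)/def2-SVP in the gas phase. A single point that exchanges the basis set yields a 3.0 kcal/mol barrier in electronic energy above the separated molecules at B3LYP-D3(BJ)/def2-TZVP//B3LYP-D3(BJ)/def2-SVP in the gas phase. Another single point brings a 6.6 kcal/mol barrier in electronic energy above the separated molecules at B3LYP/6-31G(d)//B3LYP-D3(BJ)/def2-SVP in the gas phase. Two other functional names remain. The calculation assigns the saddle point a 13.0 kcal/mol barrier in electronic energy above the separated molecules at ωB97X-D/def2-SVP//B3LYP-D3(BJ)/def2-SVP in the gas phase. The last single point yields a 13.0 kcal/mol barrier in electronic energy above the separated molecules at ωB97M-V/def2-TZVP//B3LYP-D3(BJ)/def2-SVP in the gas phase.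

What is the energy of the whole step, from the two reactants to the two products? The optimised minima give a -30.7 kcal/mol reaction energy in electronic energy between the separate, relaxed molecules of the two sides at B3LYP-D3(BJ)/def2-SVP in the gas phase. The single point with the exchanged basis set brings a -45.8 kcal/mol reaction energy in electronic energy between the separate, relaxed molecules of the two sides at B3LYP-D3(BJ)/def2-TZVP//B3LYP-D3(BJ)/def2-SVP in the gas phase. The next entry is a -30.4 kcal/mol reaction energy in electronic energy between the separate, relaxed molecules of the two sides at B3LYP/6-31G(d)//B3LYP-D3(BJ)/def2-SVP in the gas phase. For the two remaining names, the step comes to a -31.0 kcal/mol reaction energy in electronic energy between the separate, relaxed molecules of the two sides at ωB97X-D/def2-SVP//B3LYP-D3(BJ)/def2-SVP in the gas phase. The last entry for the step is a -45.3 kcal/mol reaction energy in electronic energy between the separate, relaxed molecules of the two sides at ωB97M-V/def2-TZVP//B3LYP-D3(BJ)/def2-SVP in the gas phase.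

How far does each barrier stand from the one at the level of the optimisation? For the exchanged basis set, going from B3LYP-D3(BJ)/def2-SVP to B3LYP-D3(BJ)/def2-TZVP//B3LYP-D3(BJ)/def2-SVP, in electronic energy in the gas phase, moves the barrier, counted from the separated molecules, by 0.2 kcal/mol, which counts as about the same. The next single point comes with its own shift: going from B3LYP-D3(BJ)/def2-SVP to B3LYP/6-31G(d)//B3LYP-D3(BJ)/def2-SVP, in electronic energy in the gas phase, raises the barrier, counted from the separated molecules, by 3.4 kcal/mol. Among the two remaining names, going from B3LYP-D3(BJ)/def2-SVP to ωB97X-D/def2-SVP//B3LYP-D3(BJ)/def2-SVP, in electronic energy in the gas phase, raises the barrier, counted from the separated molecules, by 9.8 kcal/mol. For the last single point, going from B3LYP-D3(BJ)/def2-SVP to ωB97M-V/def2-TZVP//B3LYP-D3(BJ)/def2-SVP, in electronic energy in the gas phase, raises the barrier, counted from the separated molecules, by 9.8 kcal/mol.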